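The forecaster had before it only the two drawn molecules, the product, the list of bonds that change, and the level and medium of the question; no energy, no length and no bond order was available to it. To fix the names, partner A is `[CH2:8]=[CH:2][C:7](=[CH2:9])F`, which bears C2, C7, C8 and C9, and partner B is `O=C1C=CC(=O)[C:1](F)=[CH:5]1`, which bears C1 and C5. As drawn, C8 and C9 are the two methylene ends of partner A, C7 carries a fluorine, and in partner B the carbon C1 carries a fluorine while C5 carries a hydrogen. C8-C5 forms and C9-C1 forms, which joins a new six-membered ring to the ring of partner B.

The forecaster reasoned that the two carbonyl groups beside C5-C1 make partner B a willing acceptor of the four-carbon unit. It thought that the fluorine on C7 would disturb partner A only slightly. The barrier was therefore expected to be that of an activated pair, with a cost added for bringing two molecules together. For the geometry, the forecaster argued that C1 should be harder to approach than C5, since C1 bears a fluorine and ends up with four substituents other than hydrogen. The bond to C1 was thus expected to be the longer of the two at the saddle point, and the bond to C5 the more developed. The forecaster judged that the transition state would be central.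

The geometry comes first. The optimised saddle point, whose reacting atoms form a ring of six atoms in the exo arrangement, has C8-C5 at 2.25 Å at the transition state. On this distance, the forecast of 2.15 Å for C8-C5 was 0.10 Å too short, which counts as a hit. The second contact appears as C9-C1 at 2.23 Å. The forecast of 2.50 Å for C9-C1 was 0.27 Å too long. The vibration that carries the system across the saddle point is a single imaginary frequency of 468i cm-1, and within it C8-C5 makes up 49% of the stretching of the two forming bonds in the imaginary mode.

The height of the saddle point needs a convention: what follows is free energy (harmonic, 1 M) at ωB97M-V/def2-TZVP on geometries from B3LYP-D3(BJ)/def2-SVP in the gas phase wherever nothing else is named, with each barrier counted from the separated molecules. Its dependence on the functional can be stated directly: keeping the structures of the saddle point and of the minima on both sides as B3LYP-D3(BJ)/def2-SVP gave them, the barrier in free energy (harmonic, 1 M) above the separated molecules in the gas phase is 25.6 kcal/mol at B3LYP-D3(BJ)/def2-SVP, 35.8 kcal/mol at B3LYP/6-31G(d), 31.0 kcal/mol at M06-2X/def2-TZVP, 23.6 kcal/mol at PBE0-D3(BJ)/def2-SVP and 31.5 kcal/mol at ωB97M-V/def2-TZVP. The reference value for the present purpose is a barrier in free energy (harmonic, 1 M) above the separated molecules at ωB97M-V/def2-TZVP//B3LYP-D3(BJ)/def2-SVP in the gas phase that comes to 31.5 kcal/mol. The blind forecast of 22.0 kcal/mol for the barrier in free energy (harmonic, 1 M) above the separated molecules at ωB97M-V/def2-TZVP//B3LYP-D3(BJ)/def2-SVP in the gas phase was 9.5 kcal/mol too low. Beyond the saddle point the calculation finds a reaction energy of -28.7 kcal/mol in free energy (harmonic, 1 M) between the separate, relaxed molecules of the two sides at ωB97M-V/def2-TZVP//B3LYP-D3(BJ)/def2-SVP in the gas phase.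

What remains is the place of the saddle point along the path, and for that a definition is required: by bond order is meant the Wiberg bond order in the IAO basis, by charge the IAO charge, at B3LYP-D3(BJ)/def2-SVP. Both contacts can then be followed, and C8-C5 stands at 34% of its change in bond order at the transition state, while C9-C1 stands at 35% of its change in bond order. For the pair, on average the two forming bonds stand at 34% of their change in bond order. As to position, the blind forecast that the transition state would be central does not hold: the transition state is early.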